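What does one swap on the alkyne `C#CCC(F)(F)F`, trifluoromethyl to tert-butyl, do to its ring closure with `CC(C)=[S+][O-]`? Drawn with labels, the trifluoromethyl member is `C[C:1](C)=[S+:8][O-:4].FC(F)(F)C[C:5]#[CH:3]>>C[C:1]1(C)[S:8][O:4][C:5](CC(F)(F)F)=[CH:3]1`. The tert-butyl member has `C#CCC(C)(C)C` as its alkyne and is otherwise identical.

Reading the drawing: two bonds form, C1-C3 and O4-C5, and they close a five-membered ring of C1, S8, O4, C5 and C3. C1-S8 drops to a single bond. C3-C5, triple in the alkyne, is a double bond in the ring. The varied group sits on neither C3 nor C5. It stands on the methylene carbon attached to C5, one atom away from a carbon that gains a bond.

Open questions for later me. How high is the barrier in each member? How far has O4-C5, the new bond at the carbon nearest the group, come at the transition state? And C1-C3, at the other alkyne carbon? Where does each member end up?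

Convention for all the energies here: unless the sentence names something else, read every energy as electronic energy at ωB97M-V/def2-TZVP on geometries from B3LYP-D3(BJ)/def2-SVP in the gas phase and every barrier as measured from the separated molecules. On the barrier, going from the trifluoromethyl member to the tert-butyl member raises the barrier in electronic energy above the separated molecules at ωB97M-V/def2-TZVP//B3LYP-D3(BJ)/def2-SVP in the gas phase by 1.5 kcal/mol, from 21.7 kcal/mol to 23.2 kcal/mol.

Now the two transition states. For the bond and charge talk, charges are IAO charges and bond orders are Wiberg bond orders in the IAO basis, at B3LYP-D3(BJ)/def2-SVP. Placed on the path, the transition state is early in both members. O4-C5 is the bond to look at, then C1-C3, then the charges on the reacting atoms. Side by side, the two members are about the same in the share of its change in bond order that C1-C3 has made, the share of its change in bond order that O4-C5 has made, the charge on C1, the charge on O4 and the charge on C5, all at the transition state.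

C3 is the reacting atom left to check. Here the calculation shows a charge of -0.25 e on C3 at the transition state of the trifluoromethyl member, next to a charge of -0.27 e on C3 at the transition state of the tert-butyl member.

Now the end of the step. Closing to `CC1(C)C=C(CC(F)(F)F)OS1` comes with a reaction energy of -49.5 kcal/mol in electronic energy between the separate, relaxed molecules of the two sides at ωB97M-V/def2-TZVP//B3LYP-D3(BJ)/def2-SVP in the gas phase for the trifluoromethyl member. Closing to `CC(C)(C)CC1=CC(C)(C)SO1` comes with a reaction energy of -48.5 kcal/mol in electronic energy between the separate, relaxed molecules of the two sides at ωB97M-V/def2-TZVP//B3LYP-D3(BJ)/def2-SVP in the gas phase for the tert-butyl member.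

Last check, the pair of barriers from the geometry calculation itself: the barrier in electronic energy above the separated molecules at B3LYP-D3(BJ)/def2-SVP in the gas phase for the trifluoromethyl member, 12.3 kcal/mol, is lower than that for the tert-butyl member, 13.7 kcal/mol.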